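Notes to self, for later: the step as drawn is `N[C:4](CN1C[CH2:5]1)=[O:6]>>N[C@@:4]1([OH:6])CN2C[C@H:5]21`. Start with what sits at the reacting atoms. C4 is the carbonyl carbon of a primary amide: it carries the amino group, the doubly bonded O6 and a methylene group. That methylene links C4 to the nitrogen of an aziridine. C5 is one of the two ring carbons of the aziridine, a methylene carbon in the three-membered ring, and H5 is one of its two hydrogens. Walking along the chain, the methylene carbon and the ring nitrogen stand between C4 and C5. O6 and H5 are unconnected as drawn. There are no formal charges on either side, and there is one molecule on each side. By its class are meant the steps of two public data sets, computed anew, that share its pattern of bonds formed, broken and changed in order between the same elements.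

Now the step itself. H5 moves from C5 to O6, and C5 attaches to the carbonyl carbon. C5-H5 breaks. O6-H5 forms. C4-C5 forms. C4-O6 drops to a single bond. That makes two bonds formed and one broken, plus the carbonyl bond that changes in order. Both nitrogens keep the bonds they have as drawn. At the saddle point, the reacting atoms C4, C5, H5 and O6 form a ring of four atoms.

The product is `N[C@@:4]1([OH:6])CN2C[C@H:5]21`. New in it is a four-membered ring made of C4, the methylene carbon, the ring nitrogen and C5, fused to the aziridine along the edge joining C5 and the ring nitrogen. C4 now bears a hydroxyl group beside its amino group, and C5 keeps one hydrogen. Both are drawn as stereocentres.

Electronic energies in the gas phase, barriers from the minimum at the reactant end of the path; both levels on geometries from B3LYP-D3(BJ)/def2-SVP. This step's barrier reads 81.7 kcal/mol at M06-2X/def2-TZVP and 79.7 kcal/mol at ωB97M-V/def2-TZVP, a move by -2.0 kcal/mol. In its class, 95 steps computed alike, the same change comes to -0.4 kcal/mol in the median and to between -1.8 kcal/mol and +0.6 kcal/mol in eight of ten: this step lies under the lower end of that span. The class's median move, -0.4 kcal/mol, is small: what counts on a next step of this class computed alike is the allowance: the barrier at M06-2X/def2-TZVP with the median added came within 1.4 kcal/mol of the barrier at ωB97M-V/def2-TZVP in eight of ten or more of these steps. This step's own sum, 81.3 kcal/mol, misses its barrier at ωB97M-V/def2-TZVP by 1.6 kcal/mol: more than the allowance; with nothing added the two barriers lie 2.0 kcal/mol apart; this step is itself among the 95 steps counted.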